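Notes to self on this one step. The forecaster had the structures, the bonds that change, the level and the medium in front of it, and it had none of the numbers of the calculation.

The step as drawn: `COC(=O)[c:1]1c(=O)o[cH:5][cH:9][cH:6]1.O=[N+]([O-])[CH:2]=[CH2:4]>>COC(=O)[C@:1]12C(=O)O[C@H:5]([CH:9]=[CH:6]1)[C@@H:2]([N+](=O)[O-])[CH2:4]2`. The step drawn here, read from left to right, is a Diels-Alder reaction of a 2-pyrone with an alkene. Partner A is `COC(=O)[c:1]1[cH:6][cH:9][cH:5]oc1=O`, which bears C1, C5, C6 and C9, and partner B is `[CH2:4]=[CH:2][N+](=O)[O-]`, which bears C2 and C4.

Reading the drawing: the ring of partner A has six atoms, namely C1, C6, C9, C5, the ring oxygen and the lactone carbonyl carbon. C1 carries the ester group and is bonded to the lactone carbonyl carbon, while C5 is bonded to the ring oxygen. In partner B, C2 carries the nitro group and C4 is the methylene end. Two bonds form, C1-C4 and C5-C2. C6-C9 rises to a double bond, C1-C6 and C9-C5 drop to single bonds, and C4-C2 drops to a single bond. C1 and C5 end up joined by three bridges: C6 and C9, the lactone unit, and C4 and C2.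

The forecaster reasoned that both partners were electron-poor. It reasoned that the nitro group would deactivate the alkene toward such a diene. It expected the pyrone to pay as well, since its lactone should distort. Those costs should place the barrier above a typical activated cycloaddition. The forecaster thought C4 was the most electrophilic site. It expected C1-C4 to be the shorter and more developed bond. The bond from the oxygen-bearing C5 to the nitro-bearing C2 should stay long. The forecaster pictured one bond developed and the other clearly not, and it concluded that the transition state would sit centrally, roughly midway along the path.

Now the calculation. The path runs in one stage. Starting at the saddle point, the optimised structure has C1-C4 measuring 2.15 Å at the transition state; the forecast of 2.15 Å for C1-C4 is exactly the calculated value and counts as a hit. At the oxygen-bearing end the structure has C5-C2 measuring 2.22 Å. The forecast of 2.60 Å for C5-C2 is 0.38 Å longer than the calculated value. At the far end of the path sit C1-C4 measuring 1.56 Å at the product end of the path and C5-C2 measuring 1.54 Å.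

A note on terms before going on: by bond order is meant the Wiberg bond order in the IAO basis, by charge the IAO charge, at B3LYP-D3(BJ)/def2-SVP. How far have the bonds come at the saddle point? Inside the ring, the calculation has C6-C9 with a bond order of 1.53 at the transition state, C1-C6 with a bond order of 1.28 and C9-C5 with a bond order of 1.32. The alkene bond stands at C4-C2 with a bond order of 1.42. The two forming bonds come in at C1-C4 with a bond order of 0.41 and C5-C2 with a bond order of 0.35. C1-C4 has made 44% of its change in bond order, and C5-C2 has made 36% of its change in bond order. The two forming bonds have made 40% of their change in bond order on average. The same structure has a synchronicity of 0.91 at the transition state. On the position of the saddle point along the path, the blind forecast that the transition state would be central does not hold: the transition state is early.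

What do the electrons do between the partners? Partner A has given up 0.08 e of charge at the transition state, and partner B has taken up 0.08 e of charge at the transition state.

Now the energies. The level is ωB97X-D/def2-TZVP//B3LYP-D3(BJ)/def2-SVP in the gas phase and the energies are given in electronic energy, unless something else is named; a barrier is counted from the complex of the two partners. For the whole step the calculation has a -22.6 kcal/mol reaction energy in electronic energy between the minima at the two ends of the path at ωB97X-D/def2-TZVP//B3LYP-D3(BJ)/def2-SVP in the gas phase. A first figure for the climb is a 21.1 kcal/mol barrier in electronic energy above the complex of the two partners at B3LYP-D3(BJ)/def2-SVP in the gas phase. What does it cost to bend the partners into shape? The electronic distortion energy of partner A at B3LYP-D3(BJ)/def2-SVP in the gas phase, 21.4 kcal/mol, is larger than that of partner B, 11.2 kcal/mol. The 21.4 kcal/mol of electronic energy to distort partner A, the 11.2 kcal/mol of electronic energy to distort partner B and the electronic interaction energy of -19.4 kcal/mol between them add up to the barrier of 13.2 kcal/mol in electronic energy above the separated molecules at B3LYP-D3(BJ)/def2-SVP in the gas phase. Keep basis-set superposition in mind: with a double-zeta basis, partners that sit close use each other's basis functions, so the complex and the saddle point both come out a few kcal/mol too low relative to the separated molecules. Going from the gas phase to the SMD (solvation model based on density) continuum model of acetonitrile at B3LYP-D3(BJ)/def2-SVP, in electronic energy, moves the barrier, counted from the separated molecules, by 0.7 kcal/mol, which counts as about the same. Going from the gas phase to the SMD (solvation model based on density) continuum model of toluene at B3LYP-D3(BJ)/def2-SVP, in electronic energy, moves the barrier, counted from the separated molecules, by 0.3 kcal/mol, which counts as about the same.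

The remaining question is how high the climb is. The last figure to place is a 26.3 kcal/mol barrier in electronic energy above the complex of the two partners at ωB97X-D/def2-TZVP//B3LYP-D3(BJ)/def2-SVP in the gas phase. The blind forecast of 21.0 kcal/mol for the barrier in electronic energy above the complex of the two partners at ωB97X-D/def2-TZVP//B3LYP-D3(BJ)/def2-SVP in the gas phase lies 5.3 kcal/mol under the calculated value.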